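`C[Si-:9](C)[S@H+:3]CCc1ccc(Cl)cc1`

Start with two bonds, Si9-H3 and S3-H3: which of them has to be made, and which has to be broken? You can read that off the reaction as drawn: `C[Si-:9](C)[S@H+:3]CCc1ccc(Cl)cc1>>C[SiH:9](C)[S:3]CCc1ccc(Cl)cc1`. The step drawn here, read from left to right, is a shift of a hydrogen from sulfur to silicon in the Lewis adduct of a silylene with a single thiol molecule, the second half of the insertion into the S-H bond, computed in the gas phase. Si9-H3 is the new bond on the product side, and S3-H3 is the bond that is gone from it. What stands on the left? One molecule, the adduct: a silicon atom, Si9, carrying two methyl groups and bonded to S3, the sulfur of the thiol. S3 holds H3 there, along with an ethyl chain that ends in a para-chlorophenyl ring. What stands on the right? Again one molecule, a silyl sulfide, in which the former H3 sits on Si9. Now look at the formal charges. The left side has a negative charge on Si9 and a positive charge on S3, and the right side is drawn with neither. And how many bonds does each reacting atom have as drawn? Si9 has three on the left and four on the right. S3 has three on the left and two on the right. Everything here is at B3LYP-D3(BJ)/def2-SVP in the gas phase, the geometries and harmonic frequencies too; the class is one in which one molecule becomes another; each reaction energy is the difference between the reactant and the product, each at its lowest located minimum: what the product side has, less what the reactant side has. In electronic energy the reaction energy is -53.7 kcal/mol, with zero-point energy -52.6 kcal/mol: this step's correction comes to +1.1 kcal/mol. With the count of molecules unchanged no vibration is won from free motion or lost to it; each vibration holds zero-point energy even at absolute zero, and the correction comes from how stiff the vibrations are on either side. Over 17,607 computed steps of every class in which one molecule becomes another (up to 26 non-hydrogen atoms), the corrections have their median at 0.0 kcal/mol; -0.9 kcal/mol to +1.9 kcal/mol holds four in five; for any such step of a class not counted here the rule by the count of molecules lets the electronic reaction energy stand as the estimate; margin 1.9 kcal/mol. The 141 steps counted for this class have their median correction at +0.8 kcal/mol, and four in five of the corrections lie between +0.7 kcal/mol and +1.0 kcal/mol; this step's own correction lies over that range. With the class known, add 0.8 kcal/mol to a further step's electronic reaction energy to get the one with zero-point energy, with a margin of 0.2 kcal/mol (how far that range reaches from its median: at least four in five of the counted steps stay within that margin); the two margins come from how far the corrections scatter; the error of the level itself is in neither. On this step the rule by the count of molecules adds nothing: -53.7 kcal/mol against -52.6 kcal/mol computed, 1.1 kcal/mol apart, inside the count's margin of 1.9 kcal/mol. The class's rule yields -53.7 kcal/mol plus 0.8 kcal/mol, that is -52.9 kcal/mol, and leaves 0.3 kcal/mol to the computed -52.6 kcal/mol: outside the class's margin of 0.2 kcal/mol; here the class's rule comes nearer.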